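`C[C:5](=[O:6])[O:9][CH2:2][CH2:1]c1ncco1>>C[C:5]([OH:6])=[O:9].c1coc([CH:1]=[CH2:2])n1`

`C[Si](C)(C)O[CH2:1][CH2:2][O:9][C:5](C)=[O:6]>>C[C:5]([OH:6])=[O:9].C[Si](C)(C)O[CH:1]=[CH2:2]`

The pair shown is made of two reactions of a single class: from left to right as drawn, an ester pyrolysis (syn elimination of an acid from a carboxylic or carbonic ester) each time.

A single group differs between the two structures: the oxazol-2-yl member has an oxazol-2-yl ring where the trimethylsiloxy member has a trimethylsiloxy group. On the left-hand side of each reaction stands one molecule, an acetate ester in which the ester oxygen O9 is joined to the methylene carbon C2, and C2 is joined to C1, which carries H1. On the right-hand side stand two molecules: acetic acid, and a second molecule that holds C1, C2 and the changed group. The right-hand side has a new H1-O6 bond, and the bonds H1-C1 and C2-O9 are gone. C1-C2 rises to a double bond, O9-C5 rises to a double bond, and C5-O6 drops to a single bond. On the left-hand side the changed group sits directly on C1, an atom whose bonds change, and on the right-hand side it sits on C1 again, now a carbon of the double bond. In the oxazol-2-yl member a ring carbon of the oxazole is the atom bonded to C1; in the trimethylsiloxy member it is the group's oxygen.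

Either member's reaction energy is a difference between the separate, relaxed molecules of the two sides: right-hand side less left-hand side; two reaction energies within 1.0 kcal/mol of each other are too close to call; otherwise the more negative one is named as the lower; what is compared throughout is the reaction energy at B3LYP-D3(BJ)/def2-SVP in the gas phase; the four numbers rest on the structures optimised at B3LYP-D3(BJ)/def2-SVP, on which the harmonic frequencies are computed at the same level; the zero-point-corrected energy of a molecule is its electronic energy together with what its harmonic vibrations hold at absolute zero.

In electronic energy the oxazol-2-yl member shows a reaction energy of 17.4 kcal/mol, the trimethylsiloxy member one of 15.5 kcal/mol; the trimethylsiloxy member's reaction energy is the lower of the two, by 1.9 kcal/mol.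

The oxazol-2-yl member has a reaction energy of 14.4 kcal/mol in the zero-point-corrected energy, the trimethylsiloxy member one of 12.2 kcal/mol: a difference of 2.2 kcal/mol, and the trimethylsiloxy member lies lower.

Run the trimethylsiloxy member's reaction forwards and the oxazol-2-yl member's backwards, on paper: the energy of that exchange is the trimethylsiloxy member's reaction energy less the oxazol-2-yl member's.

As the kind of energy changes, the oxazol-2-yl member's reaction energy shifts by -3.0 kcal/mol, the trimethylsiloxy member's by -3.3 kcal/mol; with its sign, the difference is -1.9 kcal/mol before and -2.2 kcal/mol after the change, 0.3 kcal/mol apart.

For this class the count runs over 156 pairs, which draw on 168 reactions: by size, reaction energies shift by 3.0 kcal/mol in the median and differences change by 0.2 kcal/mol; eight in ten differences change by no more than 0.4 kcal/mol; ranking is possible in electronic energy for 87 pairs: in the zero-point-corrected energy the ranking comes out the same in 84, opposite in none, too close to call in 3; this pair was itself counted.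

Given a further pair from this class, the difference in electronic energy serves as the estimate in the zero-point-corrected energy, to within 0.4 kcal/mol eight times out of ten; of the 87 ranked pairs the ranking survives in 84; the 0.2 kcal/mol of a difference compares with 3.0 kcal/mol for a reaction energy on its own: at least double; the counts compare one setting with the other and give no verdict on the harmonic treatment.

The rule, applied to this pair, misses by 0.3 kcal/mol, within the 0.4 kcal/mol allowed; and the trimethylsiloxy member keeps the lower reaction energy from electronic energy to the zero-point-corrected energy.

How often such an estimate holds was counted on some computed cases of the class; for further cases it may hold less often.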